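The question is which bonds change in `O=C1N[CH2:6][CH2:3][O:5]1>>O=C(N[CH3:6])[O+:5]=[CH-:3]` and how high the barrier of this step is. A carbon-hydrogen bond forms, a carbon-carbon bond breaks, a carbon-hydrogen bond breaks and a carbon-oxygen single bond becomes a double bond: this step and the other members of its class, steps that start from one molecule, taken from two public data sets and computed anew, share this pattern of bonds. For the class it counts which bonds change and which of them share an atom, nothing else in the molecule; no member has more than 10 non-hydrogen atoms.

The reactant is a five-membered cyclic carbamate. Its carbonyl carbon is bonded to the ring oxygen O5 and to the ring nitrogen, which bears one hydrogen. The other two ring atoms, C3 and C6, are methylene carbons joined to each other. C3 is bonded to O5 and carries H3 and a second hydrogen; C6 is bonded to the nitrogen and carries two hydrogens. Both reacting carbons therefore have one ring heteroatom as a neighbour, oxygen on C3 and nitrogen on C6.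

H3 passes from C3 to C6: C3-H3 breaks and C6-H3 forms. In the same step C6-C3 breaks, and this opens the ring. C3-O5 rises to a double bond. At the saddle point C3, C6 and H3 form a three-membered ring, with O5 outside it.

The product is an open chain. C6 is now a methyl group on the nitrogen, with the former H3 among its three hydrogens. C3 is a terminal carbon with one hydrogen and a formal negative charge, double-bonded to O5, which bears a formal positive charge.

B3LYP-D3(BJ)/def2-SVP, gas phase, for energies, geometries and harmonic frequencies alike; in this class one molecule passes through the saddle point, and both barriers count from the minimum at the reactant end of the path. Zero-point energy is what a molecule's vibrations keep at absolute zero; a barrier takes in its change from starting point to saddle point. -5.0 kcal/mol: that is the correction of this step, whose barrier is 91.5 kcal/mol in electronic energy and 86.5 kcal/mol with zero-point energy. Over 199 counted steps of the class: a median correction of -4.3 kcal/mol, -5.3 kcal/mol to -3.2 kcal/mol for four in five; this step's correction lies inside that range. With 4.3 kcal/mol taken off, the electronic barrier met the barrier with zero-point energy within 1.1 kcal/mol in at least four of five counted steps; the same serves for a further step of the class. Here: 87.2 kcal/mol with the median correction, 86.5 kcal/mol by the calculation: 0.7 kcal/mol apart, inside the margin.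

How often such an estimate holds was counted on some computed cases of the class; for further cases it may hold less often.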